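An acetyl group on one terminal nitrogen, methyl groups on the middle nitrogen and the other terminal nitrogen, and an alkene carbon carrying a methyl and a cyanomethyl group: that is what stands on or next to the reacting atoms in `CC(=O)[N-:2]/[N+:3](C)=[N:8]/C.C[C:5](CC#N)=[CH2:9]>>CC(=O)[N:2]1[N:3](C)[N:8](C)[CH2:9][C@:5]1(C)CC#N`. As drawn, from left to right, this step is a 1,3-dipolar cycloaddition of an azimine to an alkene.

Notes on the azimine, `CC(=O)[N-:2]/[N+:3](C)=[N:8]/C`: it is a chain of three nitrogens. N2 carries the acetyl group and the negative formal charge. N3, the middle atom, carries a methyl group and the positive formal charge. N8 carries the other methyl group and is drawn with a double bond to N3. The alkene, `C[C:5](CC#N)=[CH2:9]`, has two unlike ends. C9 is a bare methylene end, with two hydrogens and no other group. C5 is the substituted end, with one methyl group and one cyanomethyl group; the cyano group stands one carbon away from C5, and none of its atoms is labelled as reacting.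

Two bonds form: N8-C9 joins the methyl-bearing terminal nitrogen to the methylene end, and N2-C5 joins the acetyl-bearing nitrogen to the substituted carbon. N8-N3 drops to a single bond, and C9-C5 drops to a single bond. At the saddle point the reacting atoms form a ring of five atoms, and the transition state is exo.

The product, `CC(=O)[N:2]1[N:3](C)[N:8](C)[CH2:9][C@:5]1(C)CC#N`, has a new saturated ring of three nitrogens and two carbons and carries no formal charges. C5 is now a stereocentre, drawn as one configuration, and bears N2, C9, the methyl group and the cyanomethyl group.

Electronic energies in the gas phase, barriers from the separated molecules; both levels on geometries from B3LYP-D3(BJ)/def2-SVP. 4.2 kcal/mol at B3LYP-D3(BJ)/def2-SVP, 10.7 kcal/mol at B3LYP-D3(BJ)/def2-TZVP: this step's barrier moves by +6.5 kcal/mol between the two. Over 162 steps of the class, computed alike, that change has a median of +6.4 kcal/mol; its middle eight tenths run from +4.5 kcal/mol to +7.8 kcal/mol: this step lies inside that span. Add the class's median to a barrier at B3LYP-D3(BJ)/def2-SVP: in eight of ten or more of these steps the sum lay within 1.9 kcal/mol of the barrier at B3LYP-D3(BJ)/def2-TZVP; on a next step of the class allow for as much. This step's own sum, 10.6 kcal/mol, misses its barrier at B3LYP-D3(BJ)/def2-TZVP by 0.1 kcal/mol: within the allowance; with nothing added the two barriers lie 6.5 kcal/mol apart; this step is itself among the 162 steps counted.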